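`C[C@@H:1]1[C:3](c2cccc(C(F)(F)F)c2)=[CH:7][CH2:2][S:9]1(=O)=O`

Look at the drawing before you touch an energy. S9 carries two oxygens and sits between C1 and C2. C1 bears a methyl group, C2 is a plain methylene end, and C3, bonded to C1, holds the aryl ring with its trifluoromethyl group. C3 is double-bonded to C7, and C7 is bonded to C2. The drawn ring has five members.

Write the reaction out: `C[C@@H:1]1[C:3](c2cccc(C(F)(F)F)c2)=[CH:7][CH2:2][S:9]1(=O)=O>>C/[CH:1]=[C:3](\c1cccc(C(F)(F)F)c1)[CH:7]=[CH2:2].O=[S:9]=O`.

As drawn, from left to right, this step is a cheletropic loss of sulfur dioxide from a 3-sulfolene to a diene.

Which bonds must change? C1-S9 and C2-S9 break, C1-C3 and C7-C2 rise to double bonds, and C3-C7 drops to a single bond.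

What might you guess from the structures alone? The forecaster reasoned that the methyl group on C1 would help that carbon as its bond to sulfur stretched. The aryl ring on C3 was expected to stabilise the transition state through a longer conjugated array. Both effects should leave the barrier a little below what a bare ring would need. The forecaster judged the step to be uphill in electronic energy, since two sigma bonds would be traded for one pi bond and stronger sulfur-oxygen bonds. Diene conjugation and a very stable small molecule should not be enough to pay for that trade.

Now to the calculation. What do you count from? Barriers are counted from the reactant at its lowest located minimum; unless something else is named they are given in electronic energy, in the gas phase, at ωB97M-V/def2-TZVP//B3LYP-D3(BJ)/def2-SVP.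

How high does the saddle point stand? The calculation gives a 32.5 kcal/mol barrier in electronic energy above the reactant at its lowest located minimum at ωB97M-V/def2-TZVP//B3LYP-D3(BJ)/def2-SVP in the gas phase.

The blind forecast of 35.0 kcal/mol for the barrier in electronic energy above the reactant at its lowest located minimum at ωB97M-V/def2-TZVP//B3LYP-D3(BJ)/def2-SVP in the gas phase was 2.5 kcal/mol too high.

Now walk through the kinds of energy, starting from that plain electronic figure. What happens with zero-point energy? You reach a 30.4 kcal/mol barrier in electronic energy with zero-point energy above the reactant at its lowest located minimum at ωB97M-V/def2-TZVP//B3LYP-D3(BJ)/def2-SVP in the gas phase. Enthalpy comes next, with a 30.8 kcal/mol barrier in enthalpy above the reactant at its lowest located minimum at ωB97M-V/def2-TZVP//B3LYP-D3(BJ)/def2-SVP in the gas phase. Free energy then brings a 29.8 kcal/mol barrier in free energy (harmonic, 1 atm) above the reactant at its lowest located minimum at ωB97M-V/def2-TZVP//B3LYP-D3(BJ)/def2-SVP in the gas phase. And the low modes? Their treatment brings a 29.8 kcal/mol barrier in free energy (low modes after Grimme, 1 atm) above the reactant at its lowest located minimum at ωB97M-V/def2-TZVP//B3LYP-D3(BJ)/def2-SVP in the gas phase.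

One term is left to define. For dissolved species, the standard state of a free energy is the fixed reference concentration at which each species is counted, in place of a fixed reference pressure. On that footing you have a 29.8 kcal/mol barrier in free energy (harmonic, 1 M) above the reactant at its lowest located minimum at ωB97M-V/def2-TZVP//B3LYP-D3(BJ)/def2-SVP in the gas phase. Its partner is a 29.8 kcal/mol barrier in free energy (low modes after Grimme, 1 M) above the reactant at its lowest located minimum at ωB97M-V/def2-TZVP//B3LYP-D3(BJ)/def2-SVP in the gas phase.

Where does the step lead? The path ends with a 14.6 kcal/mol reaction energy in electronic energy between the minima at the two ends of the path at ωB97M-V/def2-TZVP//B3LYP-D3(BJ)/def2-SVP in the gas phase. The geometry method has a 1.7 kcal/mol reaction energy in electronic energy between the minima at the two ends of the path at B3LYP-D3(BJ)/def2-SVP in the gas phase. The step carries a 17.8 kcal/mol reaction energy in electronic energy between the separate, relaxed molecules of the two sides at ωB97M-V/def2-TZVP//B3LYP-D3(BJ)/def2-SVP in the gas phase.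

The blind forecast of 12.0 kcal/mol for the reaction energy in electronic energy between the separate, relaxed molecules of the two sides at ωB97M-V/def2-TZVP//B3LYP-D3(BJ)/def2-SVP in the gas phase was 5.8 kcal/mol too low.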